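`O=C1CC[N+:7](=[CH2:8])[N-:3]1.C1CC1[CH:5]=[CH2:4]>>O=C1CC[N:7]2[CH2:8][C@H:5](C3CC3)[CH2:4][N:3]12`

`O=C1CC[N+:7](=[CH2:8])[N-:3]1.CO[CH:5]=[CH2:4]>>CO[C@H:5]1[CH2:8][N:7]2CCC(=O)[N:3]2[CH2:4]1`

The pair shown is made of two reactions of a single class: each time, from left to right as drawn, a 1,3-dipolar cycloaddition of an azomethine imine to an alkene.

One group is changed: C5 carries a cyclopropyl ring in the cyclopropyl member and a methoxy group in the methoxy member. The left-hand side of each reaction holds two separate molecules. One is the azomethine imine, identical in both members: a five-membered ring in which positively charged N7 stands next to negatively charged N3. N7 also carries a methylene carbon, C8, outside the ring through a double bond. The other molecule is the alkene, whose C5 is double-bonded to the terminal carbon C4. The right-hand side of each reaction is one molecule with no formal charges, built from two five-membered rings that share the bond between the two nitrogens. Two bonds are new there: C8-C5 and N3-C4. C8-N7 drops to a single bond, and C5-C4 drops to a single bond. The changed group sits directly on C5 on both sides, an atom whose bonds change. On the left-hand side C5 is an alkene carbon; on the right-hand side it is a ring carbon bonded to C8 and C4. The cyclopropyl group is attached there through one of its ring carbons, the methoxy group through its oxygen.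

Which member has the lower, that is the more negative, reaction energy is said only for differences above 1.0 kcal/mol; right-hand side less left-hand side, taken between the separate, relaxed molecules of the two sides: that is either member's reaction energy; the same structures, those optimised at B3LYP-D3(BJ)/def2-SVP, are used at both levels; only the level changes; the reaction energies stay electronic and in the gas phase.

At B3LYP-D3(BJ)/def2-SVP, -41.8 kcal/mol is computed as the reaction energy of the cyclopropyl member, -39.0 kcal/mol as that of the methoxy member; the difference comes to 2.8 kcal/mol, and the lower value belongs to the cyclopropyl member.

The cyclopropyl member's reaction energy at B3LYP-D3(BJ)/def2-TZVP amounts to -33.5 kcal/mol, the methoxy member's to -30.2 kcal/mol: the cyclopropyl member is lower in reaction energy by 3.3 kcal/mol.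

The methoxy member's reaction energy less the cyclopropyl member's equals the energy of an exchange on paper, in which the methoxy member's reaction runs forwards and the cyclopropyl member's backwards.

The step from B3LYP-D3(BJ)/def2-SVP to B3LYP-D3(BJ)/def2-TZVP changes the reaction energy of the cyclopropyl member by +8.3 kcal/mol and that of the methoxy member by +8.8 kcal/mol; the difference between the two changes by 0.5 kcal/mol, from +2.8 kcal/mol to +3.3 kcal/mol.

In this class, where 288 pairs of 303 reactions are counted, a reaction energy shifts by 8.8 kcal/mol in the median, a difference by 0.5 kcal/mol (sizes only); eight in ten differences change by 1.1 kcal/mol at most; a lower member can be named at B3LYP-D3(BJ)/def2-SVP in 200 pairs: at B3LYP-D3(BJ)/def2-TZVP the same member is lower in 179, the other in none, and the call is too close in 21; this pair was itself counted for the class.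

If a pair is a new one of this class, the difference at B3LYP-D3(BJ)/def2-SVP is kept as the estimate at B3LYP-D3(BJ)/def2-TZVP, with 1.1 kcal/mol either way covering eight cases out of ten; the lower member stays the lower in 179 of 200 pairs that can be ranked; single reaction energies are shifted at least twice as much, 8.8 kcal/mol against 0.5 kcal/mol in the median; agreement between the two settings is counted; the accuracy of either level is a separate matter.

For this pair the rule is off by 0.5 kcal/mol, a miss within the 1.1 kcal/mol that covers eight pairs in ten; the cyclopropyl member stays the lower member, at B3LYP-D3(BJ)/def2-SVP and at B3LYP-D3(BJ)/def2-TZVP.

How often such an estimate holds was counted on some computed cases of the class; for further cases it may hold less often.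

B3LYP-D3(BJ)/def2-TZVP puts the reaction energies too high: on the same geometries ωB97M-V/def2-TZVP gives -44.5 kcal/mol for the cyclopropyl member and -41.8 kcal/mol for the methoxy member.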